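The question: for the step `c1cc([CH:1]=[CH2:10])cs1.Fc1cc(F)cc([C:4](=[O:9])[O:6][OH:8])c1>>c1cc([C@@H:1]2[CH2:10][O:8]2)cs1.Fc1cc(F)cc([C:4]([OH:9])=[O:6])c1`, how high is the barrier, and what does the transition state look like?

The forecaster pictured an electrophilic oxygen passing from the peroxide group onto the vinyl double bond. As drawn, from left to right, this step is an epoxidation of an alkene by a peracid (the Prilezhaev reaction). Partner A is `[CH2:10]=[CH:1]c1ccsc1`, which bears C1 and C10, and partner B is `[O:9]=[C:4]([O:6][OH:8])c1cc(F)cc(F)c1`, which bears C4, H8, O6, O8 and O9.

The structures show what has to happen. C1 carries the thiophene ring, and C10 is the methylene end of the vinyl group. O8 sits between O6 and H8 in the peroxide group, and O9 is the carbonyl oxygen on C4. C1-O8 and C10-O8 form, O8-O6 breaks, O8-H8 breaks and H8-O9 forms. C10-C1 drops to a single bond, C4-O9 drops to a single bond and O6-C4 gains double-bond character. The new ring on the product side has three atoms.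

The forecaster reasoned that the electron-rich thiophene ring would activate the double bond and favour positive charge at C1. It reasoned that the two fluorine atoms would make O8 more electrophilic. The forecaster argued that both features should ease the climb from the separated molecules. The forecaster expected O8 to draw closer to C10 at the saddle, with C1-O8 remaining long. H8 should still sit mostly on O8, and O9 should touch it only from a distance. The forecaster judged the saddle to be neither reactant-like nor product-like and called it central.

The calculation locates a saddle point with a single imaginary frequency of 452i cm-1. Along the path the bonds change in one stage. At this saddle point the carbon at the methylene end shows a C10-O8 distance of 1.99 Å at the transition state. For the ring-bearing carbon, the optimised structure has a C1-O8 distance of 2.34 Å; the forecast of 2.25 Å for C1-O8 was 0.09 Å too short, which counts as a hit. The proton's new partner O9 stands at an H8-O9 distance of 1.69 Å. The forecast of 1.55 Å for H8-O9 was 0.14 Å too short. The bonds being given up come next. O8-H8 goes from an O8-H8 distance of 0.99 Å at the reactant end of the path to an O8-H8 distance of 1.00 Å at the transition state, and the peroxide link goes from an O8-O6 distance of 1.42 Å at the reactant end of the path to an O8-O6 distance of 1.80 Å at the transition state.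

How far has each bond come? By bond order is meant the Wiberg bond order in the IAO basis, by charge the IAO charge, at B3LYP-D3(BJ)/def2-SVP. The bond order of C10-O8 at the transition state, 0.35, is larger than that of C1-O8, 0.17, and the bond order of O8-H8 at the transition state, 0.74, is larger than that of O8-O6, 0.54. Among the bonds that keep their atoms, the optimised structure shows a bond order of 1.51 for C10-C1 at the transition state, a bond order of 1.29 for O6-C4 and a bond order of 1.58 for C4-O9. Measured as progress, C10-O8 has made 38% of its change in bond order, C1-O8 has made 19% of its change in bond order and O8-O6 has made 45% of its change in bond order. On the proton's side, H8-O9 has made 8% of its change in bond order, and O8-H8 has made 6% of its change in bond order. The motion across the saddle sits in the heavy-atom bonds: C10-O8 makes up 46% of the stretching of the several forming and breaking bonds in the imaginary mode, and O8-O6 makes up 33% of the stretching of the several forming and breaking bonds in the imaginary mode. The several forming and breaking bonds have made 23% of their change in bond order on average at the transition state. The blind forecast that the transition state would be central does not hold: this is an early transition state.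

What passes between the two molecules at this point? Partner A has given up 0.32 e of charge at the transition state, and partner B has taken up 0.32 e of charge at the transition state.

Now the energies. Barriers are counted from the separated molecules; unless something else is named they are given in electronic energy, in the gas phase, at PBE0-D3(BJ)/def2-TZVP//B3LYP-D3(BJ)/def2-SVP. The frontier orbitals come in this way: the gap from the HOMO of partner B to the LUMO of partner A at B3LYP-D3(BJ)/def2-SVP, 6.7 eV, is larger than the gap from the HOMO of partner A to the LUMO of partner B at B3LYP-D3(BJ)/def2-SVP, 3.8 eV. Reaching the saddle asks something of each partner, and the electronic distortion energy of partner A at B3LYP-D3(BJ)/def2-SVP in the gas phase, 1.7 kcal/mol, is smaller than that of partner B, 24.1 kcal/mol. Set against that cost is an electronic interaction energy of -16.1 kcal/mol between the two distorted partners at the transition state at B3LYP-D3(BJ)/def2-SVP in the gas phase. The 1.7 kcal/mol of electronic energy to distort partner A, the 24.1 kcal/mol of electronic energy to distort partner B and the electronic interaction energy of -16.1 kcal/mol between them add up to the barrier of 9.7 kcal/mol in electronic energy above the separated molecules at B3LYP-D3(BJ)/def2-SVP in the gas phase. For the whole step the calculation gives a reaction energy in electronic energy between the separate, relaxed molecules of the two sides at PBE0-D3(BJ)/def2-TZVP//B3LYP-D3(BJ)/def2-SVP in the gas phase that comes to -49.1 kcal/mol. The height asked for is a barrier in electronic energy above the separated molecules at PBE0-D3(BJ)/def2-TZVP//B3LYP-D3(BJ)/def2-SVP in the gas phase that comes to 14.3 kcal/mol. The blind forecast of 13.0 kcal/mol for the barrier in electronic energy above the separated molecules at PBE0-D3(BJ)/def2-TZVP//B3LYP-D3(BJ)/def2-SVP in the gas phase was 1.3 kcal/mol too low, which counts as a hit.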